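The forecaster could see the two drawn molecules, the product, the list of bonds that change, and the shape asked for at the saddle point: a ring of six reacting atoms, endo, s-cis. It could see no energy, no distance and no bond order from the calculation. The whole change reads `C[C:4]([CH:1]=[CH2:8])=[CH2:9].O=C/[CH:3]=[CH:5]/Cl>>C[C:4]1=[CH:1][CH2:8][C@@H:3](C=O)[C@H:5](Cl)[CH2:9]1`. As to names, partner A is `[CH2:8]=[CH:1][C:4](=[CH2:9])C`, which bears C1, C4, C8 and C9, and partner B is `O=C/[CH:3]=[CH:5]/Cl`, which bears C3 and C5. In partner A the methyl group stands on C4, and C8 and C9 are the two methylene ends of the four-carbon chain. In partner B the aldehyde group stands on C3 and the chlorine atom on C5. C8-C3 forms and C9-C5 forms, so a six-membered carbocycle closes. In the drawn product C8-C1 drops to a single bond, C4-C9 drops to a single bond, C3-C5 drops to a single bond, and C1-C4 rises to a double bond.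

From these structures the forecaster reasoned that the aldehyde group would polarise partner B and make C5 its electrophilic carbon. It reasoned that the methyl group on C4 should enrich C9. The forecaster concluded that the nucleophilic end of one partner would meet the electrophilic end of the other at C9-C5. C9-C5 was therefore expected to be the shorter of the two new contacts at the saddle point, and C8-C3 was expected to be the longer one. On the barrier, the forecaster argued that the aldehyde group should help the reaction, and it thought that the chlorine atom would bring only a small electronic benefit. It also assumed that the chosen method would give barriers somewhat above those of a purely dispersion-corrected estimate. On the place of the saddle point along the path, the forecaster reasoned that an exothermic ring closure between neutral partners should have an early transition state, with both new contacts expected to be long.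

The geometry comes before any energy. The optimised saddle point carries a single imaginary frequency of 436i cm-1, and the path runs in one stage. At the aldehyde-bearing carbon it shows a C8-C3 distance of 2.57 Å at the transition state. The forecast of 2.45 Å for C8-C3 was 0.12 Å too short, which counts as a hit. At the chlorine-bearing carbon the same structure has a C9-C5 distance of 2.07 Å. For this contact, the forecast of 2.18 Å for C9-C5 was 0.11 Å too long, which counts as a hit. The motion along the imaginary mode is shared between the two contacts: C9-C5 makes up 80% of the stretching of the two forming bonds in the imaginary mode.

How far has each bond come at this point? A convention is needed to answer that: the charges are IAO charges and the bond orders are of Wiberg's kind, in the IAO basis, at B3LYP-D3(BJ)/def2-SVP. By this count, C8-C3 has made 21% of its change in bond order at the transition state, and C9-C5 has made 46% of its change in bond order. Within the ring, the calculation finds a bond order of 1.31 for C1-C4 and a bond order of 1.40 for C3-C5. Averaged over the pair, the two forming bonds have made 33% of their change in bond order on average. On the position of the saddle point along the path: the blind forecast that the transition state would be early holds: this is an early transition state.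

Charge moves between the two molecules as they meet. In the computed structure partner A has given up 0.19 e of charge at the transition state. The frontier orbitals give the two possible directions of this flow, and the gap from the HOMO of partner A to the LUMO of partner B at B3LYP-D3(BJ)/def2-SVP, 4.1 eV, is smaller than the gap from the HOMO of partner B to the LUMO of partner A at B3LYP-D3(BJ)/def2-SVP, 6.6 eV.

The energies remain, and they need a convention too: unless something else is named, an energy here is an electronic energy at ωB97M-V/def2-TZVP on geometries from B3LYP-D3(BJ)/def2-SVP in the gas phase, and a barrier is counted from the separated molecules. The product side lies at a reaction energy in electronic energy between the separate, relaxed molecules of the two sides at ωB97M-V/def2-TZVP//B3LYP-D3(BJ)/def2-SVP in the gas phase that comes to -48.1 kcal/mol. The cost of reaching the saddle point can be split between the two molecules: the 18.9 kcal/mol of electronic energy to distort partner A, the 13.0 kcal/mol of electronic energy to distort partner B and the electronic interaction energy of -22.3 kcal/mol between them add up to the barrier of 9.6 kcal/mol in electronic energy above the separated molecules at B3LYP-D3(BJ)/def2-SVP in the gas phase. As for the surroundings of the two molecules, going from the gas phase to a conductor-like polarizable continuum model of acetonitrile at B3LYP-D3(BJ)/def2-SVP, in electronic energy, raises the barrier, counted from the separated molecules, by 1.2 kcal/mol. The height that was asked for comes out as a barrier of 17.1 kcal/mol in electronic energy above the separated molecules at ωB97M-V/def2-TZVP//B3LYP-D3(BJ)/def2-SVP in the gas phase. The blind forecast of 19.5 kcal/mol for the barrier in electronic energy above the separated molecules at ωB97M-V/def2-TZVP//B3LYP-D3(BJ)/def2-SVP in the gas phase was 2.4 kcal/mol too high.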